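The question: which bonds are made and broken in `C/[N+:9]([CH2-:2])=[CH:7]\[C:3](C)=O.COC[C:5]#[C:4]C>>COC[C:5]1=[C:4](C)[CH2:2][N:9](C)[C@@H:7]1[C:3](C)=O`, and what sits at the atoms that carry them? The step drawn here, read from left to right, is a 1,3-dipolar cycloaddition of an azomethine ylide to an alkyne. Two new bonds have to be made, C7-C5 and C2-C4, and the drawing breaks none. The ends of the ylide that take up these bonds are C2 and C7, both bonded to N9. C2 is a methylene end with a formal negative charge. N9 bears a formal positive charge and a methyl group, and it is doubly bonded to C7. C7 bears one hydrogen and an acetyl group, whose carbonyl carbon is C3. In the alkyne, C5 bears a methoxymethyl group and C4 a methyl group. C5-C4 is a triple bond in the alkyne and a double bond in the product. The product is a five-membered ring of N9, C2, C4, C5 and C7, with no formal charge on any atom. N9 there has single bonds only, and C7 is a stereocentre, drawn with one configuration. As its zero a barrier has the separated molecules; one level serves throughout, B3LYP-D3(BJ)/def2-SVP, and the energies are electronic; nothing was optimised in a solvent model: the gas-phase geometries are kept, and the energy in such a model is computed on them as they are. In the gas phase this step's barrier is 2.1 kcal/mol; in a conductor-like polarizable continuum model of acetonitrile it is 4.5 kcal/mol; the shift with the change of medium is +2.4 kcal/mol. In the class as counted, 208 steps, a median shift of +2.6 kcal/mol is found, and a span of +1.9 kcal/mol to +3.3 kcal/mol for eight of ten; this step belongs to those counted and lies within that span. Turning to a further step of this class, add 2.6 kcal/mol to its barrier in the gas phase to estimate the one in the conductor-like model of acetonitrile, plus or minus 0.7 kcal/mol, the span's greatest distance from the median; the margin speaks of the shift alone and leaves open whether the continuum model is right. Taking this step as the case, 2.1 kcal/mol plus 2.6 kcal/mol is 4.7 kcal/mol; the barrier computed in the conductor-like model of acetonitrile is 4.5 kcal/mol, and that leaves 0.2 kcal/mol, inside the margin; the barrier in the gas phase, left as it is, lies 2.4 kcal/mol from the value computed in the conductor-like model of acetonitrile.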